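Read as drawn, the two reactions share one partner, the ylide `C/[N+:8]([CH2-:5])=[CH:6]/C#N`, whose methylene carbon C5 and cyano-bearing carbon C6 both sit on the methylated nitrogen N8. The other partner is a terminal alkyne, `N#C[C:4]#[CH:2]` in the cyano member and `CC(C)(C)[C:4]#[CH:2]` in the tert-butyl member. C6-C4 forms and C5-C2 forms, which gives the ring of `C[N:8]1[CH2:5][CH:2]=[C:4](C#N)[C@H:6]1C#N` or of `C[N:8]1[CH2:5][CH:2]=[C:4](C(C)(C)C)[C@H:6]1C#N`. The group that is changed stands directly on C4, an atom that receives a new bond, and next to C2.

From the structures, the forecaster reasoned that the ylide would act as a nucleophile through its methylene end. It reasoned that a cyano group on the alkyne should pull electron density out of the triple bond and should bring down the empty orbital that accepts the ylide's electrons. The forecaster thought that the same group would steady negative charge developing on the alkyne carbons. The tert-butyl group was expected to do the opposite to the accepting orbital and to offer no such support. The forecaster also expected this group to get in the way where the alkyne carbon meets the substituted end of the ylide. Both effects should point in one direction, and the forecaster expected the cyano member to have the lower barrier by a clear gap.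

For what follows, energies are given in electronic energy at ωB97M-V/def2-TZVP//B3LYP-D3(BJ)/def2-SVP in the gas phase, unless something else is named, and a barrier is counted from the separated molecules. On the order of the two members, the blind forecast that the cyano member would have the lower barrier holds: the barrier in electronic energy above the separated molecules at ωB97M-V/def2-TZVP//B3LYP-D3(BJ)/def2-SVP in the gas phase for the cyano member, 0.2 kcal/mol, is lower than that for the tert-butyl member, 4.3 kcal/mol. As to its size, the blind forecast of 8.0 kcal/mol for the gap by which the cyano member would lie below the other, both barriers taken in electronic energy above the separated molecules at ωB97M-V/def2-TZVP//B3LYP-D3(BJ)/def2-SVP in the gas phase, came out 3.9 kcal/mol too large. Stated from one member to the other, the barrier in electronic energy above the separated molecules at ωB97M-V/def2-TZVP//B3LYP-D3(BJ)/def2-SVP in the gas phase of the tert-butyl member lies 4.1 kcal/mol above that of the cyano member.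

The two saddle points can now be set side by side, and by bond order is meant the Wiberg bond order in the IAO basis, by charge the IAO charge, at B3LYP-D3(BJ)/def2-SVP. Regarding position on the path, the transition state is early in both members. For the two new bonds, the mean share of their change in bond order that the two forming bonds have made at the transition state of the cyano member, 17%, and that at the transition state of the tert-butyl member, 22%, are about the same. On how evenly they change, the synchronicity at the transition state of the cyano member, 0.68, is smaller than that at the transition state of the tert-butyl member, 0.82. The charges come next, beginning with the atom that carries the varied group: the charge on C4 at the transition state of the cyano member, -0.09 e, is more negative than that at the transition state of the tert-butyl member, -0.05 e. At its bonding partner on the ylide, the charge on C6 at the transition state of the cyano member, -0.18 e, is more positive than that at the transition state of the tert-butyl member, -0.22 e. At the unsubstituted alkyne carbon, the charge on C2 at the transition state of the cyano member, -0.17 e, is more positive than that at the transition state of the tert-butyl member, -0.27 e. The methylene end of the ylide appears in the optimised structures as C5 with a charge of -0.24 e at the transition state of the cyano member and as C5 with a charge of -0.22 e at the transition state of the tert-butyl member. At the end of the step, the reaction energy in electronic energy between the separate, relaxed molecules of the two sides at ωB97M-V/def2-TZVP//B3LYP-D3(BJ)/def2-SVP in the gas phase for the tert-butyl member, -76.2 kcal/mol, is higher than that for the cyano member, -78.1 kcal/mol. With the geometry's own method, the barrier in electronic energy above the separated molecules at B3LYP-D3(BJ)/def2-SVP in the gas phase for the cyano member, -3.2 kcal/mol, is lower than that for the tert-butyl member, 1.7 kcal/mol.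

Which charge goes with the barrier in this pair?

In this pair the lower barrier in electronic energy above the separated molecules at ωB97M-V/def2-TZVP//B3LYP-D3(BJ)/def2-SVP in the gas phase goes with the less negative charge on C2 at the transition state.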